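`C[CH2:2][CH2:8][Se@:3](C)=[O:7]>>C[CH:2]=[CH2:8].C[Se:3][OH:7]` and `C[Se@:3](=[O:7])[CH2:8][CH2:2]C#N>>C[Se:3][OH:7].N#C[CH:2]=[CH2:8]`

One class holds both reactions shown: taken from left to right as drawn, either one is a selenoxide syn elimination.

The propyl member and the 2-cyanoethyl member share one set of reacting atoms: on the left-hand side of each stands a single molecule in which Se3 carries a methyl group and O7 and is bonded to C8, and C8 is bonded to C2, which bears H2. On the right-hand side of each stand two molecules: an alkene built on C2 and C8, and a selenium compound in which Se3 holds the methyl group and O7, with the former H2 on O7. H2-O7 forms, H2-C2 breaks and C8-Se3 breaks. C2-C8 rises to a double bond, and Se3-O7 drops to a single bond. The one changed group is a methyl group on C2 in the propyl member and a cyano group on C2 in the 2-cyanoethyl member. It sits on C2 on both sides, an atom whose bonds change. On the right-hand side the alkene is propene in the propyl member and acrylonitrile in the 2-cyanoethyl member.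

At neither level is a structure relaxed again: reactants and products stand as optimised at B3LYP-D3(BJ)/def2-SVP; only the level changes; the reaction energies stay electronic and in the gas phase; for both members the reaction energy is taken between the separate, relaxed molecules of the two sides, right-hand side less left-hand side; which member has the lower, that is the more negative, reaction energy is said only for differences above 1.0 kcal/mol. The propyl member has a reaction energy of 1.2 kcal/mol at B3LYP-D3(BJ)/def2-SVP, the 2-cyanoethyl member one of 2.5 kcal/mol; the difference comes to 1.3 kcal/mol, and the lower value belongs to the propyl member. Taken at B3LYP-D3(BJ)/def2-TZVP, the reaction energy is 1.3 kcal/mol in the propyl member's case and 2.9 kcal/mol in the 2-cyanoethyl member's; the propyl member's reaction energy is the lower of the two, by 1.6 kcal/mol. The difference, the 2-cyanoethyl member's reaction energy less the propyl member's, is what a formal exchange would cost or give: the 2-cyanoethyl member's reaction forwards together with the propyl member's backwards. The shifts from B3LYP-D3(BJ)/def2-SVP to B3LYP-D3(BJ)/def2-TZVP are +0.1 kcal/mol (the propyl member) and +0.4 kcal/mol (the 2-cyanoethyl member); with its sign, the difference is +1.3 kcal/mol before and +1.6 kcal/mol after the change, 0.3 kcal/mol apart. For 62 pairs from 64 reactions of the class, a reaction energy shifts by 0.4 kcal/mol in the median, a difference by 0.3 kcal/mol (sizes only); eight in ten differences change by 0.8 kcal/mol at most; of 46 pairs with a lower member at B3LYP-D3(BJ)/def2-SVP, that member is still the lower at B3LYP-D3(BJ)/def2-TZVP in 43, the other one in none, and the call is too close in 3; this pair is part of that count. Looking ahead to the next pair of this class, take the difference at B3LYP-D3(BJ)/def2-TZVP to be its value at B3LYP-D3(BJ)/def2-SVP: within 0.8 kcal/mol of that value eight times out of ten; the ranking is kept in 43 of 46 ranked pairs; one reaction energy alone shifts by 0.4 kcal/mol in the median, more than the 0.3 kcal/mol of a difference but short of double; the counts compare one setting with the other and give no verdict on either level. In this pair the difference changes by 0.3 kcal/mol, within the rule's 0.8 kcal/mol; and the propyl member keeps the lower reaction energy from B3LYP-D3(BJ)/def2-SVP to B3LYP-D3(BJ)/def2-TZVP.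

How often such an estimate holds was counted on some computed cases of the class; for further cases it may hold less often.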